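Two phenyl rings frame the reacting atoms of `[CH:2](=[N:8]\c1ccccc1)/[O:9][c:1]1ccccc1`. One stands on O9 through its ring carbon C1, the other on N8, and C2 between O9 and N8 bears a single hydrogen. In the step `c1ccc(/[N:8]=[CH:2]/[O:9][c:1]2ccccc2)cc1>>c1ccc([N:8]([CH:2]=[O:9])[c:1]2ccccc2)cc1` the ring on O9 migrates to N8. C1-N8 forms and C1-O9 breaks. O9-C2 rises to a double bond, and C2-N8 drops to a single bond.

What is changed? The hydrogen member has a hydrogen on the ring carbon para to C1; the formyl member, `O=Cc1cc[c:1]([O:9]/[CH:2]=[N:8]/c2ccccc2)cc1`, has a formyl group there. The group stands on the migrating ring and further off: it sits on no atom that forms or breaks a bond, and on no atom next to one. Everything on O9, C2 and N8 is the same in the two members.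

What should the group do? The forecaster pictured N8 attacking C1 with O9 departing. It reasoned that the migrating ring would take on negative charge, concentrated at the positions ortho and para to C1. The forecaster argued that a formyl group para to C1 should accept that charge and bring the transition state down relative to the reactant. The forecaster expected the formyl member to have the lower barrier, and it guessed a definite size for the gap.

The level is ωB97M-V/def2-TZVP//B3LYP-D3(BJ)/def2-SVP in the gas phase and the energies are given in electronic energy, unless something else is named; a barrier is counted from the reactant at its lowest located minimum. On the direction of the effect, the blind forecast that the formyl member would have the lower barrier holds: the barrier in electronic energy above the reactant at its lowest located minimum at ωB97M-V/def2-TZVP//B3LYP-D3(BJ)/def2-SVP in the gas phase for the hydrogen member, 45.0 kcal/mol, is higher than that for the formyl member, 41.2 kcal/mol. The blind forecast of 5.0 kcal/mol for the gap by which the formyl member would lie below the other, both barriers taken in electronic energy above the reactant at its lowest located minimum at ωB97M-V/def2-TZVP//B3LYP-D3(BJ)/def2-SVP in the gas phase, came out 1.2 kcal/mol too large, which counts as a hit. In the calculation, the barrier in electronic energy above the reactant at its lowest located minimum at ωB97M-V/def2-TZVP//B3LYP-D3(BJ)/def2-SVP in the gas phase of the formyl member lies 3.8 kcal/mol below that of the hydrogen member.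

What happens at the two transition states? By bond order is meant the Wiberg bond order in the IAO basis, by charge the IAO charge, at B3LYP-D3(BJ)/def2-SVP. Both bonds in question meet at C1, the ring carbon para to the formyl group. For the forming bond, the share of its change in bond order that C1-N8 has made at the transition state of the hydrogen member, 45%, and that at the transition state of the formyl member, 50%, are about the same. For the breaking bond, the share of its change in bond order that C1-O9 has made at the transition state of the hydrogen member, 49%, is larger than that at the transition state of the formyl member, 42%. At the transition state of the hydrogen member, C1-O9 and C1-N8 are about equally far along. On the position along the path, the transition state is central in both members.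

Where does the step end? Each product has both rings on N8 and a carbonyl at C2, with O9 as its oxygen. For the two products, the reaction energy in electronic energy between the separate, relaxed molecules of the two sides at ωB97M-V/def2-TZVP//B3LYP-D3(BJ)/def2-SVP in the gas phase for the hydrogen member, -17.8 kcal/mol, and that for the formyl member, -17.5 kcal/mol, are about the same.

How does the charge sit on the reacting atoms in the two members? At C1, the charge on C1 at the transition state of the hydrogen member, 0.22 e, is more negative than that at the transition state of the formyl member, 0.25 e. At O9, the charge on O9 at the transition state of the hydrogen member, -0.38 e, is more negative than that at the transition state of the formyl member, -0.35 e. At N8, the charge on N8 at the transition state of the formyl member, -0.19 e, is more positive than that at the transition state of the hydrogen member, -0.23 e.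

Does the charge on N8 at the transition state go along with the barrier in this pair?

In this pair the lower barrier in electronic energy above the reactant at its lowest located minimum at ωB97M-V/def2-TZVP//B3LYP-D3(BJ)/def2-SVP in the gas phase goes with the less negative charge on N8 at the transition state.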